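Which bonds have to be made and broken in `O=[N+]([O-])c1ccc(/[CH:5]=[CH:9]/[CH2:7][SiH3:1])cc1>>O=[N+]([O-])c1ccc([C@H:5]([CH:9]=[CH2:7])[SiH3:1])cc1`? The step drawn here, read from left to right, is a 1,3-silyl shift of an allylsilane. You have to make one bond, Si1-C5, and break one bond, Si1-C7. Now take the reactant apart and see what each labelled atom carries. What is the molecule? It is a benzene ring with two substituents para to each other: a nitro group on one side and an unsaturated chain on the other. The nitro group is drawn with a formal plus on nitrogen and a formal minus on one oxygen, so the molecule as a whole is neutral. Where does the chain start? It starts at C5, which is joined directly to the ring and carries one hydrogen. C5 is double-bonded to C9, and that double bond is drawn trans. C9 carries one hydrogen and a single bond to C7. C7 is a methylene carbon, and its remaining bond goes to Si1. What does silicon bear? It bears three hydrogens and C7, so you are looking at a silyl group at the end of the chain. Count along the chain from Si1 and you meet C7, C9 and C5, so the silyl group has to pass from one end of that three-carbon unit to the other. In the same step, C7-C9 rises to a double bond and C9-C5 drops to a single bond. No bond to hydrogen changes, and the ring and the nitro group are drawn unchanged. What is new in the product? C5 now bears the silyl group, the ring, one hydrogen and C9, and it is drawn as a stereocentre of one configuration, while C7 has become a terminal methylene carbon. The geometries come from B3LYP-D3(BJ)/def2-SVP; the barriers, electronic energies in the gas phase, count from the reactant at its lowest located minimum. At B3LYP/def2-SVP this step's barrier is 48.8 kcal/mol, at B3LYP-D3(BJ)/def2-SVP 46.6 kcal/mol: a move by -2.2 kcal/mol. In its class, 138 steps computed alike, the same change comes to -1.6 kcal/mol in the median and to between -2.6 kcal/mol and -0.4 kcal/mol in eight of ten: this step lies inside that span. For a next step of this class computed alike: add the class's median to the barrier at B3LYP/def2-SVP and allow for 1.2 kcal/mol: in eight of ten or more of these steps the sum lay that near the barrier at B3LYP-D3(BJ)/def2-SVP. For this step too the sum came within the allowance: 47.2 kcal/mol, 0.6 kcal/mol from its barrier at B3LYP-D3(BJ)/def2-SVP; without the median added the miss is 2.2 kcal/mol; this step is one of the 138 steps counted.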